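What sits on the reacting atoms in `C[Si](C)(C)O[C@H:7]1[CH2:4][C:5](=O)[CH2:2]1>>C[Si](C)(C)O[CH:7]=[CH2:2].O=[C:5]=[CH2:4]`? The reactant `C[Si](C)(C)O[CH:7]1[CH2:4][C:5](=O)[CH2:2]1` is a four-membered ring of C7, C4, C5 and C2. C7 carries one hydrogen and a trimethylsilyloxy group, joined to the ring through its oxygen, and the silicon of that group bears three methyl groups. C5 is the ketone carbon, with its oxygen doubly bonded. C4 and C2 are methylene carbons, and each stands between C5 and C7.

As drawn, from left to right, this step is a [2+2] cycloreversion of a cyclobutanone to a ketene and an alkene.

Which bonds change? Two ring bonds break, C4-C7 and C2-C5, and they lie opposite each other in the ring. C4-C5 rises to a double bond. C7-C2 rises to a double bond.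

What does each new molecule hold? C4 and C5 make up the ketene `[CH2:4]=[C:5]=O`, in which C5 bears the oxygen and C4 is a methylene end. C7 and C2 make up the alkene `[CH2:2]=[CH:7]O[Si](C)(C)C`, in which C7 bears the trimethylsilyloxy group and C2 is a methylene end.

On geometries from B3LYP-D3(BJ)/def2-SVP throughout: electronic energies in the gas phase, with barriers from the reactant at its lowest located minimum.

From B3LYP-D3(BJ)/def2-SVP to B3LYP-D3(BJ)/def2-TZVP this step's barrier goes from 38.6 kcal/mol to 35.8 kcal/mol: by -2.8 kcal/mol. The class's own record, 44 steps computed alike: a median move of -3.5 kcal/mol, eight of ten from -4.3 kcal/mol to -3.1 kcal/mol: this step lies over the upper end of that span. For a next step computed alike expect the barrier at B3LYP-D3(BJ)/def2-TZVP within 0.8 kcal/mol of its barrier at B3LYP-D3(BJ)/def2-SVP plus the class's median: the sum lay that near in eight of ten or more of the steps counted. Left as it stands, this step's 38.6 kcal/mol at B3LYP-D3(BJ)/def2-SVP lies 2.8 kcal/mol from its barrier at B3LYP-D3(BJ)/def2-TZVP; the class's median added gives a sum of 35.1 kcal/mol, 0.7 kcal/mol away: within the allowance; the allowance is the longer of the span's two sides from the median, so a step beyond the end nearer the median can still lie within the allowance. This step is one of the 44 steps counted.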